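Let us put the step on the board: `C[C@H:1]([CH2:6]CCC#N)[N+:8](C)(C)[O-:4]>>C/[CH:1]=[CH:6]\CCC#N.C[N:8](C)[OH:4]`. Three bonds are on our list: H6-O4 forms, H6-C6 breaks and C1-N8 breaks. N8 carries the formal positive charge, and O4, bonded to it, carries the formal negative charge. H6 is bonded to C6 on the left of the arrow and to O4 on the right. C6 and C1 are neighbours, and C6-C1 rises to a double bond. The two products are `C/C=C\CCC#N` and `CN(C)O`, and the cyano group stays as it is.

As drawn, from left to right, this step is a Cope elimination.

The saddle point and the minima on both sides are optimised at B3LYP-D3(BJ)/def2-SVP, and every other level we write up today is a single point on those structures. Two questions stand open. How high is the barrier at each level, and how far does it lie from the barrier at the geometry's own level? And does the reaction energy keep its sign from level to level?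

The level is B3LYP-D3(BJ)/def2-SVP in the gas phase, the energies are given in electronic energy and a barrier is counted from the reactant at its lowest located minimum, unless something else is named.

For the climb from `C[C@H](CCCC#N)[N+](C)(C)[O-]` to the saddle point, we write down a barrier of 16.2 kcal/mol in electronic energy above the reactant at its lowest located minimum at B3LYP-D3(BJ)/def2-SVP in the gas phase. Beside it goes a 5.3 kcal/mol reaction energy in electronic energy between the separate, relaxed molecules of the two sides at B3LYP-D3(BJ)/def2-SVP in the gas phase.

What does the dispersion term do here? At B3LYP-D3(BJ)/def2-SVP, in electronic energy, the D3(BJ) dispersion term lowers the barrier, counted from the reactant at its lowest located minimum, by 1.6 kcal/mol. Our next entry is a barrier of 17.8 kcal/mol in electronic energy above the reactant at its lowest located minimum at B3LYP/def2-SVP//B3LYP-D3(BJ)/def2-SVP in the gas phase. For the two sides, the entry is a -1.9 kcal/mol reaction energy in electronic energy between the separate, relaxed molecules of the two sides at B3LYP/def2-SVP//B3LYP-D3(BJ)/def2-SVP in the gas phase.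

Now we change the basis set, and the board takes a barrier of 22.2 kcal/mol in electronic energy above the reactant at its lowest located minimum at B3LYP/6-31G(d)//B3LYP-D3(BJ)/def2-SVP in the gas phase. The two sides come to a 1.7 kcal/mol reaction energy in electronic energy between the separate, relaxed molecules of the two sides at B3LYP/6-31G(d)//B3LYP-D3(BJ)/def2-SVP in the gas phase. With B3LYP-D3(BJ)/def2-SVP as the reference, B3LYP/6-31G(d)//B3LYP-D3(BJ)/def2-SVP gives a barrier, counted from the reactant at its lowest located minimum, that is 6.0 kcal/mol higher, in electronic energy in the gas phase.

On to another name on our list: the calculation gives a barrier of 20.8 kcal/mol in electronic energy above the reactant at its lowest located minimum at ωB97X-D/def2-SVP//B3LYP-D3(BJ)/def2-SVP in the gas phase. Under it we write a 7.3 kcal/mol reaction energy in electronic energy between the separate, relaxed molecules of the two sides at ωB97X-D/def2-SVP//B3LYP-D3(BJ)/def2-SVP in the gas phase. With B3LYP-D3(BJ)/def2-SVP as the reference, ωB97X-D/def2-SVP//B3LYP-D3(BJ)/def2-SVP gives a barrier, counted from the reactant at its lowest located minimum, that is 4.6 kcal/mol higher, in electronic energy in the gas phase.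

Two entries remain, one basis set after the other. We start with a barrier of 27.1 kcal/mol in electronic energy above the reactant at its lowest located minimum at M06-2X/6-311+G(d,p)//B3LYP-D3(BJ)/def2-SVP in the gas phase, and we pair it with a 7.1 kcal/mol reaction energy in electronic energy between the separate, relaxed molecules of the two sides at M06-2X/6-311+G(d,p)//B3LYP-D3(BJ)/def2-SVP in the gas phase. With B3LYP-D3(BJ)/def2-SVP as the reference, M06-2X/6-311+G(d,p)//B3LYP-D3(BJ)/def2-SVP gives a barrier, counted from the reactant at its lowest located minimum, that is 10.9 kcal/mol higher, in electronic energy in the gas phase.

The closing pair on the board is a barrier of 27.7 kcal/mol in electronic energy above the reactant at its lowest located minimum at M06-2X/def2-TZVP//B3LYP-D3(BJ)/def2-SVP in the gas phase and a 7.0 kcal/mol reaction energy in electronic energy between the separate, relaxed molecules of the two sides at M06-2X/def2-TZVP//B3LYP-D3(BJ)/def2-SVP in the gas phase. With B3LYP-D3(BJ)/def2-SVP as the reference, M06-2X/def2-TZVP//B3LYP-D3(BJ)/def2-SVP gives a barrier, counted from the reactant at its lowest located minimum, that is 11.5 kcal/mol higher, in electronic energy in the gas phase.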